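Both reactions start from a four-membered ring of three carbons and one nitrogen, with a methyl group on one of the ring carbons. The 3-cyanophenyl member runs as `C[C@@:3]1(c2cccc(C#N)c2)[CH2:2][CH:6]=[N:8]1>>C/[C:3](c1cccc(C#N)c1)=[N:8]\[CH:6]=[CH2:2]`. The acetoxy member runs as `CC(=O)O[C@:3]1(C)[CH2:2][CH:6]=[N:8]1>>CC(=O)O/[C:3](C)=[N:8]/[CH:6]=[CH2:2]`. In each of them C2-C3 breaks, C2-C6 rises to a double bond, N8-C3 rises to a double bond and C6-N8 drops to a single bond, and the ring becomes an open chain.

One thing differs: the group that stands on C3 beside the methyl group. The 3-cyanophenyl group is joined to C3 through a ring carbon, the acetoxy group through an oxygen. C3 loses a bond in this step, so the change sits directly on a reacting atom.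

The drawing fixes which bonds change, and it leaves every energy and every charge open. What has to be known? Does the swap change the barrier at all, and by how much? Does it alter the state of the breaking bond at the transition state? Does it shift charge on C3? Does it change where the step ends?

The barrier comes first, and a number means little until its terms are fixed: what follows is electronic energy at ωB97M-V/def2-TZVP on geometries from B3LYP-D3(BJ)/def2-SVP in the gas phase, with each barrier counted from the reactant at its lowest located minimum, wherever nothing else is named. Across the pair, going from the acetoxy member to the 3-cyanophenyl member raises the barrier in electronic energy above the reactant at its lowest located minimum at ωB97M-V/def2-TZVP//B3LYP-D3(BJ)/def2-SVP in the gas phase by 2.8 kcal/mol, from 33.3 kcal/mol to 36.1 kcal/mol.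

A barrier alone tells nothing about the structures at the top, and each transition state has to be looked at in its own right. The terms for that need fixing too: by bond order is meant the Wiberg bond order in the IAO basis, by charge the IAO charge, at B3LYP-D3(BJ)/def2-SVP. The next bond to ask about is C2-C3, which ends on the atom bearing the changed group. How far has it gone in each member, and what charge sits on C2, its other end? On both counts, the two members are about the same in the share of its change in bond order that C2-C3 has made and the charge on C2, all at the transition state.

Now to C3 itself, the atom that holds the changed group. What charge does it carry in each member? In the calculation, the charge on C3 at the transition state of the acetoxy member, 0.35 e, is more positive than that at the transition state of the 3-cyanophenyl member, 0.19 e.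

Where on the path does each saddle point stand? The transition state is central in both members. And where does each step end, once the chain is open? The reaction energy in electronic energy between the reactant and the product, each at its lowest located minimum at ωB97M-V/def2-TZVP//B3LYP-D3(BJ)/def2-SVP in the gas phase for the acetoxy member, -4.7 kcal/mol, and that for the 3-cyanophenyl member, -5.0 kcal/mol, are about the same.

One check remains for a sceptic: how far does the barrier difference hang on the level of theory? For comparison, the barrier in electronic energy above the reactant at its lowest located minimum at B3LYP-D3(BJ)/def2-SVP in the gas phase for the 3-cyanophenyl member, 31.2 kcal/mol, is higher than that for the acetoxy member, 28.8 kcal/mol.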